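Take the bonds that have to change in `CCO[C@@H:9]1[CH:2]=[N:3][CH2:7]1>>CCO/[CH:9]=[CH:2]/[N:3]=[CH2:7]`: C9-C7 breaks, C9-C2 rises to a double bond, N3-C7 rises to a double bond, and C2-N3 drops to a single bond. Read the left side with me first. The reactant `CCO[C@@H:9]1[CH:2]=[N:3][CH2:7]1` has a four-membered ring and one ethoxy group. Go round the labels and you see that C9 carries the ethoxy group and is joined to C2 and to C7, while N3 is joined to C2 and to C7 as well. So the ring holds C9, C2, N3 and C7, and its one double bond lies between C2 and N3.

Now the right side. The product `[CH2:7]=[N:3]/[CH:2]=[CH:9]/OCC` has no ring. It is an open chain that you can read off atom by atom: C9, C2, N3, C7, with the ethoxy group still on C9. Where the reactant has one double bond, the product has two of them, C9-C2 and N3-C7, and a single bond, C2-N3, stands between the pair. The ethyl group on oxygen plays no part in the list of bonds that change, so you can leave it aside.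

As drawn, from left to right, this step is a four-electron ring opening of a 1-azetine.

What is open for you here? How high does the path climb, and where along it does the transition state lie? And does the path run in one stage or in several?

The path runs in one stage.

For all that comes next, energies are given in electronic energy at B3LYP-D3(BJ)/def2-SVP in the gas phase, unless something else is named, and a barrier is counted from the minimum at the reactant end of the path. Likewise, charges are IAO charges and bond orders are Wiberg bond orders in the IAO basis.

Keep your eye on C9-C7, the bond that breaks. 24% into the stretch of the path in which the bonds change, the electronic energy at B3LYP-D3(BJ)/def2-SVP in the gas phase stands at 17.4 kcal/mol above the minimum at the reactant end of the path; C9-C7 is 1.87 Å long (bond order 0.80).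

Now, where does the transition state lie? The transition state lies at 47% of the stretch of the path in which the bonds change, and judged by how far the bond changes have come, the transition state is central.

How high is that transition state? The calculation gives a barrier in electronic energy above the minimum at the reactant end of the path at B3LYP-D3(BJ)/def2-SVP in the gas phase that comes to 23.9 kcal/mol, and right beside it stands a barrier in electronic energy above the minimum at the reactant end of the path at ωB97M-V/def2-TZVP//B3LYP-D3(BJ)/def2-SVP in the gas phase that comes to 27.6 kcal/mol.

Where along the path is C9-C7 midway through its change? C9-C7 is half changed at 50% of the stretch of the path in which the bonds change.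

Now look once more at C9-C7. 77% into the stretch of the path in which the bonds change, the electronic energy at B3LYP-D3(BJ)/def2-SVP in the gas phase stands at 13.8 kcal/mol above the minimum at the reactant end of the path; C9-C7 is 2.33 Å long (bond order 0.22).

Note that at 77% of that stretch the path is not yet at its end: the energy there lies 24.5 kcal/mol above the minimum at the product end of the path. The step has a reaction energy in electronic energy between the minima at the two ends of the path at B3LYP-D3(BJ)/def2-SVP in the gas phase that comes to -10.7 kcal/mol.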